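`[H]/[C-:8]=[N+:6]1/N(O)C[C:7]1=C`

Two bonds carry this rearrangement: C7-C8 forms and C7-N6 breaks. In the reactant `[H]/[C-:8]=[N+:6]1/N(O)C[C:7]1=C` the positively charged N6 is a member of a four-membered ring. Around that ring it is joined to the nitrogen that bears the hydroxyl group, then comes a methylene carbon, then C7, which returns to N6. C7 also carries a methylene group through a double bond that points out of the ring. Outside the ring, N6 holds a double bond to C8, a carbon drawn with a negative formal charge and one hydrogen. The atoms C7 and C8 are thus both attached to N6 and are unconnected to each other.

In the product `C=[C:7]1CN(O)[N:6]=[CH:8]1` C8 has entered the ring. It now stands between N6 and C7, keeps its hydrogen and its double bond to N6, and the formal charges are gone. The ring of the product is five-membered, and the methylene group on C7 is kept as drawn. The whole change is `[H]/[C-:8]=[N+:6]1/N(O)C[C:7]1=C>>C=[C:7]1CN(O)[N:6]=[CH:8]1`, in which C7 passes from N6 to the neighbouring C8.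

Three questions are open. How high is the climb? Where on the path does the transition state lie? Do the two bonds change in one stage or in separate ones?

Two conventions are needed for what comes next. For the bonds, by bond order is meant the Wiberg bond order in the IAO basis, by charge the IAO charge. For the energies, unless something else is named, an energy here is an electronic energy at B3LYP-D3(BJ)/def2-SVP in the gas phase, and a barrier is counted from the minimum at the reactant end of the path.

The path is taken from the reactant end, and the quantities to watch are the distance between C7 and C8 and the bond that holds C7 to N6. On the way up, at 25% of the stretch of the path in which the bonds change the electronic energy at B3LYP-D3(BJ)/def2-SVP in the gas phase is 46.2 kcal/mol above the minimum at the reactant end of the path, with C7-C8 at 1.95 Å (bond order 0.28), C7-N6 at 1.53 Å (0.83).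

The next thing to locate is the top of the profile. According to the calculation, the transition state comes at 34% of the stretch of the path in which the bonds change. In terms of bond change, judged by how far the bond changes have come, the transition state is early. The height of this saddle point comes out as a barrier of 47.9 kcal/mol in electronic energy above the minimum at the reactant end of the path at B3LYP-D3(BJ)/def2-SVP in the gas phase. A single-point energy on the same geometries gives a barrier of 41.9 kcal/mol in electronic energy above the minimum at the reactant end of the path at ωB97M-V/def2-TZVP//B3LYP-D3(BJ)/def2-SVP in the gas phase.

Beyond the saddle point the question of the sequence can be taken up by asking where each bond reaches the midpoint of its change. For the new bond, C7-C8 is half changed at 44% of the stretch of the path in which the bonds change. For the old one, C7-N6 is half changed at 56% of that stretch. On the shape of the whole process, along the path the bonds change in one stage.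

What remains is the product side of the path, where the same two distances and bond orders are read again, now with C8 as the partner of C7. In the computed profile, at 74% of the stretch of the path in which the bonds change the electronic energy at B3LYP-D3(BJ)/def2-SVP in the gas phase is 18.1 kcal/mol above the minimum at the reactant end of the path, with C7-C8 at 1.54 Å (bond order 0.92), C7-N6 at 1.88 Å (0.23).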